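Let us begin with the ring of atoms in which the bonds change, and to find it you need the reaction as drawn: `C=CC[N+:9](=[CH2:1])[O-:6].C[C:8]#[C:4]C(F)(F)F>>C=CC[N:9]1[CH2:1][C:4](C(F)(F)F)=[C:8](C)[O:6]1`. What stands on the left? There are two partners. One is a nitrone: N9 carries an allyl group, a double bond to the methylene carbon C1 and a single bond to O6. As drawn, N9 bears a formal plus charge and O6 a formal minus charge. The other partner is an alkyne with the triple bond C4-C8, where C4 carries the trifluoromethyl group and C8 the methyl group.

Now follow the chain C1, N9, O6 in the nitrone. Its two ends, C1 and O6, are the atoms that gain new neighbours, and the two carbons of the alkyne supply those neighbours. At the transition state the reacting atoms form a ring of five atoms: C1, N9, O6, C8 and C4.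

What has to change on the way to the product? Two bonds form, C1-C4 and O6-C8. C1-N9 drops to a single bond, and C4-C8 drops to a double bond. Which end of the alkyne goes where? You can read that off the product: C1 is joined to C4, the carbon with the trifluoromethyl group, and O6 is joined to C8, the carbon with the methyl group. The product is drawn with a five-membered ring that runs N9, C1, C4, C8, O6 and back to N9, and it carries no formal charges. The allyl group stays on N9, and its double bond is drawn the same on both sides of the arrow.

So how high is the barrier to closing this ring? Energies are electronic, at B3LYP-D3(BJ)/def2-SVP; the barrier is counted from the complex of the two partners; each number in a solvent rests on single points at the gas-phase geometries and is set against the gas phase; 0.5 kcal/mol or less counts as about the same. The calculation finds a barrier of 12.4 kcal/mol in the gas phase for this step. The conductor-like model raises the barrier by 0.4 kcal/mol in acetonitrile and raises it by 0.2 kcal/mol in toluene: both count as about the same as in the gas phase. SMD lowers the barrier by 0.3 kcal/mol in acetonitrile and lowers it by 0.2 kcal/mol in toluene: both count as about the same as in the gas phase. The two continuum models part most for acetonitrile: SMD gives a barrier 0.7 kcal/mol lower than the conductor-like model. Charges are IAO charges. The labelled atoms are, as drawn, the methylene carbon C1, the nitrogen N9, the oxygen O6 and the alkyne carbons C4 and C8; at them C1-C4 and O6-C8 form, C1-N9 drops to a single bond and C4-C8 drops to a double bond. The labelled atoms bear 0.20 e less charge, whatever its sign, at the transition state than at the reactant end of the path. In every 100 steps computed alike whose labelled atoms bear over 0.10 e less charge, signs aside, at the transition state, acetonitrile in the conductor-like model lowers the barrier in 31, raises it in 34 and leaves it about the same in 35: this step belongs to the 35 with about the same barrier; in SMD acetonitrile leaves this step's barrier about the same.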